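What does the step `C[N+:3](C)(C)[N-:9][C:6](=[O:2])[c:8]1cccc(F)c1>>C[N:3](C)C.Fc1ccc[c:8]([N:9]=[C:6]=[O:2])c1` do to the bonds at its reacting atoms, and how high is its barrier?

In the reactant, N3 carries three methyl groups and a formal positive charge. It is bonded to N9, which carries a formal negative charge. N9 has two neighbours, N3 and the acyl carbon C6. C6 bears the carbonyl oxygen O2 and the ring carbon C8 of a benzene ring, and that ring has a fluorine meta to C8.

As drawn, from left to right, this step is a Curtius-type rearrangement of an N-acyl aminimide, the carbon group passing from the acyl carbon to nitrogen as the tertiary amine leaves.

Two bonds break, N9-N3 and C8-C6, and one forms, C8-N9. C6-N9 rises to a double bond. N3 stands free in `CN(C)C`, a neutral amine with three bonds. In the isocyanate `[O:2]=[C:6]=[N:9][c:8]1cccc(F)c1`, N9 is neutral and bears the ring through C8, and C6 bears two double bonds, to N9 and to O2.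

Harmonic frequencies, geometries and energies all come from B3LYP-D3(BJ)/def2-SVP, gas phase; both barriers are heights above the reactant at its lowest located minimum; throughout this class one molecule passes through the saddle point. To the electronic barrier is added the change in zero-point energy, the energy that a molecule's vibrations keep even at absolute zero. A correction of -4.0 kcal/mol leads from this step's barrier of 35.9 kcal/mol in electronic energy to 31.9 kcal/mol with zero-point energy. The class is counted over 33 steps: their median correction is -4.0 kcal/mol, and four in five of them fall between -4.2 kcal/mol and -3.9 kcal/mol; the step told here lies inside that range. The electronic barrier of a further step, lowered by 4.0 kcal/mol, estimates the barrier with zero-point energy; the margin, 0.2 kcal/mol, was enough for at least four in five counted steps. Applied here the rule yields 31.9 kcal/mol, the calculation 31.9 kcal/mol; that leaves 0.0 kcal/mol, which is inside the margin.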